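A: The bonds first, in this step: `[Pd+:6](<-[P:2](C)(C)C)([C@@H:3](C(OC)=O)[CH2:1]c1cn(CC(C)(C)C)/c(c(c1)C(N)=O)=N\[H])<-[P:4](C)(C)C>>[PdH+:6]<-1(<-[P:4](C)(C)C)(<-[P:2](C)(C)C)<-[CH:3](C(=O)OC)=[CH:1]1c1cc(C(N)=O)/c(n(c1)CC(C)(C)C)=N/[H]`. In the drawing Pd6-H1 forms while C1-H1 breaks; C1 joins Pd6 as part of the bound alkene.

B: What class of step is that?

A: The drawing shows a beta-hydride elimination at cationic palladium.

B: Where do the geometries come from?

A: The structures and energies come from the neural network potential OrbMol v2.

B: What sits on the metal?

A: In the starting complex Pd6 holds two trimethylphosphine ligands. The drawing leaves it out, but at the start H1 and C1 are already held by Pd6, an agostic contact.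

B: What charge does the system carry?

A: The whole is a singly charged cation, taken without a counterion.

B: Which groups face each other across the metal?

A: At the start C3 stands across Pd6 from P4, at the end the former H1 from P2, and no rearranged form was calculated.

B: What shape does the alkene take?

A: The bound alkene ends with its two groups on opposite sides of the double bond.

B: The forecaster saw the kind of step, the drawing and a short note on the start, and no number. It reasoned that the electron-poor cation already leaned its C1-H1 bond on Pd6, so only a short motion remained and the barrier had to be small beside elimination from an unassisted alkyl. It judged the step mildly uphill, as the new hydride landed opposite P2 and the ester on C3 made the alkene a poor donor to a cationic centre while strengthening the starting Pd6-C3 bond. The electron-rich ring on C1 offset this only in part, though it helped the alkene hold on and stabilised positive charge building at C1. The small phosphines and the distant neopentyl group seemed unlikely to shift the energies much. As the step ran uphill, it placed the saddle late and just above the product, with Pd6-H1 almost a finished hydride and C1-H1 largely broken.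

A: What level stands behind the calculation?

B: OrbMol v2 approximates ωB97M-V/def2-TZVPD, and a small network taught at this level on similar steps corrected the electronic energies.

A: On what scale do the energies stand?

B: The zero is the first minimum, in gas-phase electronic energy, unless noted. This step carries a 5.9 kcal/mol barrier in electronic energy. A single starting conformer underlies the barrier.

A: Beside it stands a barrier of 4.3 kcal/mol in free energy (298 K, one atmosphere, low modes after Grimme).

B: The thermal terms were taken from the potential without the correction.

A: How did the forecaster do on the barrier?

B: The guess of 6.5 kcal/mol for the barrier in electronic energy was 0.6 kcal/mol too high. Zero-point energy is missing from the electronic energies, while a hydrogen moves in this step.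

A: Where does the step end?

B: The second minimum sits 1.8 kcal/mol above the first in electronic energy. In free energy at 298 K the end lies at 1.6 kcal/mol against the start.

A: And the forecast for that end?

B: On the end minus the start in electronic energy the forecaster gave 4.5 kcal/mol, which is 2.7 kcal/mol too high.

A: What happens to the bond that breaks?

B: C1-H1 moves from 1.16 Å in the first minimum to 1.70 Å in the transition structure. The guess of 1.48 Å for C1-H1 at the saddle was 0.22 Å too short.

A: And the bond that forms?

B: Pd6-H1 runs from 1.60 Å in the transition state to 1.57 Å in the second minimum. On Pd6-H1 in the transition structure the forecaster offered 1.62 Å, which is 0.02 Å too long.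

A: What does the rest of the frame do?

B: Pd6-C1 is 2.40 Å in the first minimum and 2.31 Å in the transition structure. Pd6-C3 moves from 2.05 Å in the first minimum to 2.15 Å at the saddle and to 2.28 Å in the second minimum. C3-C1 goes from 1.51 Å in the first minimum to 1.42 Å at the saddle point and to 1.37 Å in the second minimum. Pd6-P4 comes to 2.30 Å in the transition structure, against 2.37 Å in the first minimum and 2.25 Å in the second minimum. Pd6-P2 stands at 2.35 Å at the saddle, against 2.26 Å in the first minimum and 2.40 Å in the second minimum.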